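The bond to be made in `C/[N:8]=[CH:7]/[C:4](C(F)F)=[N+:3]=[N-:5]>>C[n:8]1[cH:7][c:4](C(F)F)[n:3][n:5]1` is N8-N5, and the drawing has no bond to be broken. The step drawn here, read from left to right, is a ring closure of an alpha-diazoimine to a 1,2,3-triazole. The reactant is an open chain of five atoms: N5, N3, C4, C7 and N8. N5 is the terminal nitrogen of the diazo unit and carries the formal negative charge, while N3 carries the formal positive charge. C4, the diazo carbon, bears the difluoromethyl group and is joined to C7. C7 bears one hydrogen and a double bond to N8, and N8 bears the methyl group. As N8-N5 closes, the two chain ends join into a five-membered ring of three nitrogens and two carbons, and both formal charges are gone. N8-C7 and C4-N3 each drop to a single bond, and C7-C4 rises to a double bond. All barriers rest on electronic energies from B3LYP-D3(BJ)/def2-SVP; the zero of every barrier is the minimum at the reactant end of the path; the geometries are those optimised in the gas phase, and a solvent model enters by single-point energies on them. This step has a barrier of 6.3 kcal/mol in the gas phase and one of 6.8 kcal/mol in a conductor-like polarizable continuum model of acetonitrile: the change of medium shifts the barrier by +0.5 kcal/mol. Looking at all 39 counted steps of this class, the median of the shifts is +0.8 kcal/mol, and +0.7 kcal/mol to +1.0 kcal/mol is the span of eight in ten; this step is one of the counted; it lies below that span. If a further step of this class is in question, the barrier in the conductor-like model of acetonitrile is estimated as the one in the gas phase plus 0.8 kcal/mol; the margin that goes with the estimate is 0.2 kcal/mol (so far does the span reach from its median); such a margin leaves the continuum model's own error aside. Carried out on this step, the rule gives 6.3 kcal/mol plus 0.8 kcal/mol, that is 7.1 kcal/mol; computed in the conductor-like model of acetonitrile, the barrier is 6.8 kcal/mol, a distance of 0.3 kcal/mol, outside the margin; without the 0.8 kcal/mol of the rule the gap is 0.5 kcal/mol.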